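Notes on one step, groups first, straight off the drawing: `C[SiH:3](C)[CH2:8]/[CH:1]=[CH:7]/c1ccc(C#N)cc1>>C[SiH:3](C)[C@H:7](c1ccc(C#N)cc1)[CH:1]=[CH2:8]`. Si3 carries two methyl groups and one hydrogen, and its fourth bond goes to C8, a methylene carbon. C8 is bonded to C1, which carries one hydrogen and a double bond to C7. C7 carries one hydrogen and a benzene ring, and a cyano group stands para to that point of attachment. The double bond is drawn trans, with C8 and the ring on opposite sides of it. The left-hand molecule has no stereocentre as drawn. One molecule stands on each side, with the same atoms, and no partner takes part. As drawn, from left to right, this step is a 1,3-silyl shift of an allylsilane.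

Silicon starts on C8 and ends on C7, the two outer atoms of the three-carbon chain C8, C1, C7. Si3-C7 forms and Si3-C8 breaks. C1-C7 drops to a single bond, and C8-C1 rises to a double bond. Nothing else changes: Si3 keeps both methyl groups and its hydrogen, and the ring and its cyano group are drawn the same on both sides. New in the product is a vinyl group, with C8 now a methylene end double-bonded to C1. C7 is now a stereocentre, drawn as one enantiomer, and bears silicon, hydrogen, the ring and C1.

On geometries from B3LYP-D3(BJ)/def2-SVP throughout: electronic energies in the gas phase, with barriers from the reactant at its lowest located minimum. 49.4 kcal/mol at B3LYP/def2-SVP, 46.2 kcal/mol at B3LYP-D3(BJ)/def2-SVP: this step's barrier moves by -3.2 kcal/mol between the two. Its class, 138 steps computed alike, has a median of -1.6 kcal/mol for that change, with eight of ten from -2.6 kcal/mol to -0.4 kcal/mol: this step lies under the lower end of that span. The barrier at B3LYP/def2-SVP with the class's median added came within 1.2 kcal/mol of the barrier at B3LYP-D3(BJ)/def2-SVP in eight of ten or more of these steps: allow for as much on a next step of the class. For this step the sum did not come within the allowance: 47.8 kcal/mol, 1.6 kcal/mol from its barrier at B3LYP-D3(BJ)/def2-SVP; taken as it is, the barrier at B3LYP/def2-SVP misses that at B3LYP-D3(BJ)/def2-SVP by 3.2 kcal/mol; this step is itself among the 138 steps counted.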